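`N#C[C:6]1=[CH:5][CH:8]=[CH:7]C1.COC[C:9](C)=[S:3]>>COC[C@@:9]1(C)[C@H:7]2C[C@:6](C#N)([CH:5]=[CH:8]2)[S:3]1`

`N#C[C:6]1=[CH:5][CH:8]=[CH:7]C1.C[C:9](c1ncco1)=[S:3]>>C[C@:9]1(c2ncco2)[C@H:7]2C[C@:6](C#N)([CH:5]=[CH:8]2)[S:3]1`

As drawn, from left to right, either reaction is a hetero-Diels-Alder reaction of a diene with a thiocarbonyl compound.

One change between the two structures: the group on C9 is methoxymethyl in the methoxymethyl member and oxazol-2-yl in the oxazol-2-yl member. Everything else is shared. The diene is the same molecule in both, a five-membered carbon ring with double bonds C5-C6 and C7-C8, a cyano group on C6, and a ring methylene carbon linking C6 to C7. Its partner is a thiocarbonyl compound: C9 is double-bonded to S3 and carries a methyl group beside the varied group. In the methoxymethyl member, that group is attached to C9 through its methylene carbon, which bears the ether oxygen. In the oxazol-2-yl member, it is a five-membered ring with one nitrogen and one oxygen, attached to C9 through the ring carbon between those two atoms. Note the position: the varied group sits directly on a reacting atom, one that gains a bond.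

Two bonds form, C7-C9 and C6-S3, and nothing breaks as drawn. C9-S3 drops to a single bond, C5-C6 and C7-C8 each drop to a single bond, and C8-C5 rises to a double bond. Each product is a bridged bicycle with bridgeheads C6 and C7, joined by three bridges: the ring methylene carbon, the alkene C5-C8, and the pair S3 and C9. C6 keeps the cyano group, and C9 keeps its methyl group and the varied group.

Each structure is the one optimised in the gas phase, with the solvent model added by a single-point calculation; all barriers here are electronic energies from one level, B3LYP-D3(BJ)/def2-SVP; either member's barrier starts from the separated molecules; a gap is called only where it is larger than 1.0 kcal/mol.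

In the gas phase, the methoxymethyl member has a barrier of 4.0 kcal/mol and the oxazol-2-yl member one of 6.4 kcal/mol, a gap of 2.4 kcal/mol with the methoxymethyl member as the lower.

In a conductor-like polarizable continuum model of toluene the barrier is 4.8 kcal/mol for the methoxymethyl member and 6.9 kcal/mol for the oxazol-2-yl member; between the two lies a gap of 2.1 kcal/mol, the methoxymethyl member being the lower.

The change from the gas phase to the conductor-like model of toluene moves the methoxymethyl member's barrier by +0.8 kcal/mol and the oxazol-2-yl member's by +0.5 kcal/mol: the gap (the oxazol-2-yl member's barrier less the methoxymethyl member's) goes from +2.4 kcal/mol to +2.1 kcal/mol and so moves by 0.3 kcal/mol.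

With 80 pairs of 107 reactions of this class counted, the sizes of the moves have these medians: 0.4 kcal/mol for a barrier, 0.2 kcal/mol for a gap; for eight of ten gaps the move is 0.4 kcal/mol or less; of the 57 pairs whose gap is called in the gas phase, the order in the conductor-like model of toluene is the same in 57, the reverse in none and too close to call in none; the class's count takes in this pair too.

Where a further pair of the class comes in, the gap in the gas phase carries over to the conductor-like model of toluene as it is, within 0.4 kcal/mol in eight cases of ten; a barrier by itself moves by 0.4 kcal/mol in the median, at least twice as far as a gap (0.2 kcal/mol); none of these numbers says how accurate the continuum model is.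

Here the gap moves by 0.3 kcal/mol, which is within the allowance of 0.4 kcal/mol; the methoxymethyl member has the lower barrier in the gas phase and in the conductor-like model of toluene alike: the order holds.

How often such an estimate holds was counted on some computed cases of the class; for further cases it may hold less often.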